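Notes to self, reading the drawing of `C[C:3](/[CH:1]=[N:9]/c1ccoc1)=[N+:2]=[N-:5]>>C[c:3]1[cH:1][n:9](-c2ccoc2)[n:5][n:2]1`: a methyl group sits on C3 and a furan ring hangs on N9, joined through a ring carbon that has no bond to the furan oxygen.

As drawn, from left to right, this step is a ring closure of an alpha-diazoimine to a 1,2,3-triazole.

On the left, `C[C:3](/[CH:1]=[N:9]/c1ccoc1)=[N+:2]=[N-:5]` is an open chain. C3 carries the methyl group, C1 and the diazo unit, in which N2 is the middle nitrogen with a formal positive charge and N5 is the end nitrogen with a formal negative charge. C1 has one hydrogen and a double bond to N9, the imine nitrogen. On the right, `C[c:3]1[cH:1][n:9](-c2ccoc2)[n:5][n:2]1` is a five-membered ring with three nitrogens in a row and no formal charges. Its atoms run C3, C1, N9, N5, N2. N5 and N9 are the two chain ends that meet: N9-N5 forms, the one new bond, and it closes the ring. No connection between two atoms is gone on the product side. With the ring drawn in localised bonds, C1-C3 rises to a double bond, and N9-C1 and C3-N2 each drop to a single bond. N9 carries three single bonds, to C1, N5 and the furan ring.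

The geometries come from B3LYP-D3(BJ)/def2-SVP and stay the same at both levels; electronic energies in the gas phase are used throughout; reaction energies are differences between the minima at the two ends of the path.

At B3LYP/def2-SVP this step's reaction energy is -18.7 kcal/mol; at B3LYP-D3(BJ)/def2-SVP it is -19.5 kcal/mol; the shift is -0.8 kcal/mol.

Within the class, over 39 counted steps, the median shift is -0.9 kcal/mol and eight of ten fall between -1.2 kcal/mol and -0.8 kcal/mol; this step, one of those counted, lies at the upper end of that span.

As to a further step of the class, take 0.9 kcal/mol off the value at B3LYP/def2-SVP, and the result estimates that step's reaction energy at B3LYP-D3(BJ)/def2-SVP, give or take 0.3 kcal/mol (how far that span reaches from its median); what the margin covers is the shift's spread among the counted steps, not the error of either level.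

On this step: -18.7 kcal/mol less 0.9 kcal/mol gives -19.6 kcal/mol; at B3LYP-D3(BJ)/def2-SVP the calculation gives -19.5 kcal/mol, 0.1 kcal/mol away, inside the margin; if the 0.9 kcal/mol is left out, the gap comes to 0.8 kcal/mol.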